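The bonds to settle in `CCOC1=[CH:7][C@@H:1]2[N:3]=[N:5][C@@:4]1(C)[N:6]=[N:9]2>>CCOc1[c:4](C)[n:5][n:3][cH:1][cH:7]1.[N:9]#[N:6]` are C4-N6 and N9-C1: both break, and none forms. As drawn, from left to right, this step is a retro-Diels-Alder loss of dinitrogen from the bicyclic adduct of an azine and an alkyne. The reactant `CCOC1=[CH:7][C@H:1]2[N:9]=[N:6][C@:4]1(C)[N:5]=[N:3]2` is a cage with two bridgehead carbons, C1 and C4, joined by three bridges of two atoms each: the azo unit of N3 and N5, the azo unit of N6 and N9, and a carbon-carbon double bond from C7 to the ring carbon that bears the ethoxy group. Any two bridges form a six-membered ring with the bridgeheads. C1 carries a hydrogen and is bonded to C7, N3 and N9. C4 carries the methyl group and is bonded to the ethoxy-bearing carbon, N5 and N6. With C4-N6 and N9-C1 broken, N6 and N9 leave as dinitrogen, `[N:9]#[N:6]`, and N6-N9 rises to a triple bond. The other product, `CCOc1[cH:7][cH:1][n:3][n:5][c:4]1C`, is a pyridazine: a six-membered ring, now aromatic as drawn, in which C1 and C4 each have three neighbours. In it, C4-N5, C1-N3 and C1-C7 gain double-bond character, and N3-N5 gives up part of its own. The two barriers are taken from the reactant at its lowest located minimum; one level serves throughout, B3LYP-D3(BJ)/def2-SVP, for geometries and harmonic frequencies too; free energies are for an ideal gas at 1 atm, 298.15 K; in this class one molecule passes through the saddle point. From electronic to Gibbs free energy a barrier adds three changes: zero-point energy, thermal enthalpy, and entropy times minus the temperature. For this step the calculation gives 2.0 kcal/mol in electronic energy and 1.4 kcal/mol in free energy: its correction is -0.6 kcal/mol. The class is counted over 53 steps: their median correction is -0.8 kcal/mol, and four in five of them fall between -1.0 kcal/mol and -0.7 kcal/mol; the step told here lies over that range. Take 0.8 kcal/mol off a further step's electronic barrier to estimate its barrier in free energy; of the class's counted steps at least four in five lay within the margin, 0.2 kcal/mol. Checked on this step itself: 1.2 kcal/mol from the rule, 1.4 kcal/mol from the calculation, a distance of 0.2 kcal/mol, inside the margin; the margin is the greater distance from the median to an end of the range, so a step past the end nearer the median may still fall inside it.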